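`O=[C:1]1[C@H:4]2[CH:6]=[CH:2][C@@H:7]([O:5]1)[CH:3]=[CH:8]2`

Which bonds change when this bicyclic adduct gives off carbon dioxide, and how far is the barrier of such a step corrected?

Begin with the two bridgehead carbons, each of which bears one hydrogen: C4 carries the carbonyl carbon C1, C7 carries the ring oxygen O5, and O5 is bonded to C1, as the drawing shows: `O=[C:1]1[C@H:4]2[CH:6]=[CH:2][C@@H:7]([O:5]1)[CH:3]=[CH:8]2>>O=[C:1]=[O:5].[cH:4]1[cH:6][cH:2][cH:7][cH:3][cH:8]1`. As drawn, from left to right, this step is a retro-Diels-Alder loss of carbon dioxide from the bicyclic adduct of a 2-pyrone and an alkyne.

Next to C4 stand the alkene carbons C6 and C8; next to C7 stand C2 and C3, with the double bonds C6-C2 and C8-C3 joining the two bridgeheads. In this step C4-C1 breaks and C7-O5 breaks. O5-C1 rises to a double bond, and C1 leaves with its two oxygens as carbon dioxide. C4, C6, C2, C7, C3 and C8 now make up a benzene ring, each carbon bearing one hydrogen.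

The two barriers are taken from the reactant at its lowest located minimum; one level serves throughout, B3LYP-D3(BJ)/def2-SVP in the gas phase, for geometries and harmonic frequencies too; in this class one molecule passes through the saddle point. A barrier with zero-point energy is the electronic barrier plus the change in the energy that vibrations retain at absolute zero. The electronic barrier of this step, 13.9 kcal/mol, becomes 12.3 kcal/mol with zero-point energy: the correction amounts to -1.6 kcal/mol. Four in five of 356 counted steps of the class show a correction from -1.9 kcal/mol to -1.5 kcal/mol, median -1.7 kcal/mol; this step's correction lies inside that range. With 1.7 kcal/mol taken off, the electronic barrier met the barrier with zero-point energy within 0.2 kcal/mol in at least four of five counted steps; the same serves for a further step of the class. On this step the rule predicts 12.2 kcal/mol, the calculation finds 12.3 kcal/mol, 0.1 kcal/mol away, inside the margin.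

How often such an estimate holds was counted on some computed cases of the class; for further cases it may hold less often.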